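`O=[c:4]1[o:9][c:1](-c2ccc(-c3ccc(Cl)cc3)s2)[n:7][s:8]1`

C1 carries a thienyl ring, which in turn bears a para-chlorophenyl group. The other neighbours of C1 are N7 and the ring oxygen O9. C4 is a carbonyl carbon, set between O9 and S8, and S8 closes the ring by its link to N7. The central ring of the reactant has five members. The step as drawn is `O=[c:4]1[o:9][c:1](-c2ccc(-c3ccc(Cl)cc3)s2)[n:7][s:8]1>>O=[C:4]=[O:9].Clc1ccc(-c2ccc([C:1]#[N+:7][S-:8])s2)cc1`. The step drawn here, read from left to right, is a loss of carbon dioxide from a 1,3,4-oxathiazol-2-one to a nitrile sulfide. C1-O9 and S8-C4 break, C1-N7 rises to a triple bond and C4-O9 rises to a double bond.

The forecaster reasoned that S8-C4 would be the soft bond of the ring. It reasoned that the carbonyl group at C4 would be set up to become carbon dioxide once that bond lengthened. The forecaster judged that C1-O9 would have to wait for the triple bond at C1. From the structures one would therefore expect S8-C4 to change ahead of C1-O9. The path should then run in two stages through one saddle. That saddle should sit roughly midway between ring and fragments. The forecaster reasoned that the barrier would come from losing the ring and forming the dipole.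

Bond orders are Wiberg bond orders in the IAO basis. Barriers are counted from the minimum at the reactant end of the path; unless something else is named they are given in electronic energy, in the gas phase, at B3LYP-D3(BJ)/def2-SVP. The bonds to watch along the path are C1-O9 and S8-C4. At 1% of the stretch of the path in which the bonds change the electronic energy at B3LYP-D3(BJ)/def2-SVP in the gas phase is 6.1 kcal/mol above the minimum at the reactant end of the path, with C1-O9 at 1.44 Å (bond order 0.96), S8-C4 at 1.84 Å (0.98).

Where along this stretch does the transition state lie? The transition state lies at 49% of the stretch of the path in which the bonds change. The blind forecast that the transition state would be central does not hold: judged by how far the bond changes have come at the transition state, 62% on average (under 40% early, over 60% late), the transition state is late; the per cent of the stretch says where it lies on the way, which is another measure.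

Do C1-O9 and S8-C4 change together or one after the other? The blind forecast that S8-C4 would change before C1-O9 along the path does not hold: along the path C1-O9 changes before S8-C4. C1-O9 reaches half of its change at 33% of the stretch of the path in which the bonds change, and S8-C4 reaches half of its change at 49% of that stretch. At the transition state, C1-O9 is further along than S8-C4. As for the shape of the path, the blind forecast that the path would run in two stages does not hold: the path runs in one stage.

At the next point to read, C1-O9 and S8-C4 are again the bonds to follow. At 97% of the stretch of the path in which the bonds change the electronic energy at B3LYP-D3(BJ)/def2-SVP in the gas phase is 19.7 kcal/mol above the minimum at the reactant end of the path, with C1-O9 at 2.46 Å (bond order 0.02), S8-C4 at 2.69 Å (0.11). At 97% of that stretch the path is not yet at its end: the energy there lies 12.0 kcal/mol above the minimum at the product end of the path. The step has a 7.7 kcal/mol reaction energy in electronic energy between the minima at the two ends of the path at B3LYP-D3(BJ)/def2-SVP in the gas phase.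

How high is the climb to the transition state? The calculation gives a 42.2 kcal/mol barrier in electronic energy above the minimum at the reactant end of the path at ωB97M-V/def2-TZVP//B3LYP-D3(BJ)/def2-SVP in the gas phase. Beside it stands a 33.9 kcal/mol barrier in electronic energy above the minimum at the reactant end of the path at B3LYP-D3(BJ)/def2-SVP in the gas phase. The blind forecast of 33.0 kcal/mol for the barrier in electronic energy above the minimum at the reactant end of the path at B3LYP-D3(BJ)/def2-SVP in the gas phase was 0.9 kcal/mol too low, which counts as a hit. On the same geometries the more reliable ωB97M-V/def2-TZVP gives this step a reaction energy of +17.9 kcal/mol.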